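`COC(=O)[c:7]1[cH:9][cH:2]oc(=O)[cH:8]1.OC[C:6]#[CH:3]`

Take the bonds that have to be made, C8-C3 and C2-C6, and find their atoms in the reaction as drawn: `COC(=O)[c:7]1[cH:9][cH:2]oc(=O)[cH:8]1.OC[C:6]#[CH:3]>>COC(=O)[C:7]1=[CH:9][C@@H:2]2OC(=O)[C@H:8]1[CH:3]=[C:6]2CO`. As drawn, from left to right, this step is a Diels-Alder reaction of a 2-pyrone with an alkyne.

What do you have on the left? One molecule, `COC(=O)[c:7]1[cH:9][cH:2]oc(=O)[cH:8]1`, is a six-membered ring of five carbons and one oxygen. The ring oxygen is bonded to C2 and to the carbonyl carbon of the lactone, and that carbonyl carbon is bonded to C8. Walk on from C8 and you pass C7, then C9, then C2.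

What sits on those four carbons? C7 bears a methyl ester group, while C8, C9 and C2 each bear one hydrogen. The other molecule, `[CH:3]#[C:6]CO`, is a three-carbon alcohol: C3 is the terminal alkyne carbon and bears a hydrogen, and C6 bears the hydroxymethyl group.

Which atom meets which? C8, bonded to the lactone carbonyl carbon, is joined to C3, the alkyne carbon with the hydrogen. C2, bonded to the ring oxygen, is joined to C6, the alkyne carbon with the hydroxymethyl group.

Now look inside the two molecules. In the pyrone ring, take the form with double bonds between C8 and C7 and between C9 and C2, and a single bond between C7 and C9. C8-C7 drops to a single bond, C9-C2 drops to a single bond, and C7-C9 rises to a double bond. C3-C6, a triple bond in the alkyne, is a double bond in the product.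

What is new in `COC(=O)[C:7]1=[CH:9][C@@H:2]2OC(=O)[C@H:8]1[CH:3]=[C:6]2CO`? A six-membered ring of the carbons C8, C7, C9, C2, C6 and C3, bridged across C8 and C2 by the lactone's carbonyl carbon and oxygen. C8 and C2 are bridgehead carbons, each bearing one hydrogen.

Counted from the separated molecules: electronic energies, gas phase, geometries from B3LYP-D3(BJ)/def2-SVP throughout. At M06-2X/def2-TZVP this step's barrier is 19.1 kcal/mol, at ωB97M-V/def2-TZVP 18.9 kcal/mol: a move by -0.2 kcal/mol. For that change the class's median is -0.5 kcal/mol over 163 steps computed alike; eight of ten lie between -1.0 kcal/mol and -0.1 kcal/mol; this step lies inside that span. A small median move, -0.5 kcal/mol: what counts on a next step of this class computed alike is the allowance, 0.5 kcal/mol around the barrier at M06-2X/def2-TZVP with the median added: it held in eight of ten or more of these steps. On this step itself 19.1 kcal/mol with the median added gives 18.6 kcal/mol, 0.3 kcal/mol from the 18.9 kcal/mol at ωB97M-V/def2-TZVP: within that allowance; taken as it is, the barrier at M06-2X/def2-TZVP misses that at ωB97M-V/def2-TZVP by 0.2 kcal/mol; this step is itself among the 163 steps counted.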